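Which bonds have to be made and which broken in `Br[C:7]([CH:3]=[CH2:2])=[CH2:8].c1cncc(C[CH:1]=[O:6])c1>>Br[C:7]1=[CH:3][CH2:2][O:6][C@@H:1](Cc2cccnc2)[CH2:8]1`? C8-C1 forms and C2-O6 forms. The drawing has no bond that breaks outright. C1-O6 drops to a single bond, C8-C7 and C3-C2 each drop to a single bond, and C7-C3 rises to a double bond. C1 is the aldehyde carbon and O6 its oxygen, while C2 and C8 are the two ends of the four-carbon chain C2, C3, C7, C8. The new ring in `Br[C:7]1=[CH:3][CH2:2][O:6][C@@H:1](Cc2cccnc2)[CH2:8]1` holds six atoms: C1, O6, C2, C3, C7 and C8.

What changes from member to member? The second reactant, `[O:6]=[CH:1]Cc1cccnc1`, stands unchanged in all six. The variation sits on C7 of the other reactant: `[CH2:2]=[CH:3][C:7](=[CH2:8])Br` carries bromine there, `[CH2:2]=[CH:3][C:7](=[CH2:8])C(F)(F)F` the trifluoromethyl group, `[CH2:2]=[CH:3][C:7](=[CH2:8])F` fluorine, `[CH2:2]=[CH:3][C:7](=[CH2:8])C=O` the formyl group, `[CH2:2]=[CH:3][C:7](=[CH2:8])C` the methyl group and `[CH2:2]=[CH:3][C:7](=[CH2:8])Cl` chlorine. C7 makes neither new bond itself. It stands right beside C8, which bonds to C1, and two bonds away from C2, which bonds to O6.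

The members fall into two sets by the atom attached to C7. In the bromo, fluoro and chloro members a halogen atom sits directly on C7 and the group ends there. In the trifluoromethyl, formyl and methyl members a carbon atom sits on C7 and carries atoms of its own.

How high is the climb to the transition state in each member? What follows is electronic energy at ωB97M-V/def2-TZVP on geometries from B3LYP-D3(BJ)/def2-SVP in the gas phase, with each barrier counted from the separated molecules, wherever nothing else is named. The bromo and trifluoromethyl members come up first: the barrier in electronic energy above the separated molecules at ωB97M-V/def2-TZVP//B3LYP-D3(BJ)/def2-SVP in the gas phase for the bromo member, 23.7 kcal/mol, and that for the trifluoromethyl member, 23.8 kcal/mol, are about the same. In the second pair, the barrier in electronic energy above the separated molecules at ωB97M-V/def2-TZVP//B3LYP-D3(BJ)/def2-SVP in the gas phase for the fluoro member, 22.5 kcal/mol, and that for the formyl member, 22.3 kcal/mol, are about the same. For the remaining two, the barrier in electronic energy above the separated molecules at ωB97M-V/def2-TZVP//B3LYP-D3(BJ)/def2-SVP in the gas phase for the methyl member, 24.0 kcal/mol, and that for the chloro member, 23.5 kcal/mol, are about the same. Across the six the calculation has a range of 1.7 kcal/mol between the lowest and the highest value of the barrier in electronic energy above the separated molecules at ωB97M-V/def2-TZVP//B3LYP-D3(BJ)/def2-SVP in the gas phase in the series.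

Which other quantity moves from member to member along with these barriers? The reaction energy is the first to ask about. The calculation pairs a reaction energy of -30.4 kcal/mol in electronic energy between the separate, relaxed molecules of the two sides at ωB97M-V/def2-TZVP//B3LYP-D3(BJ)/def2-SVP in the gas phase for the bromo member with a reaction energy of -32.3 kcal/mol in electronic energy between the separate, relaxed molecules of the two sides at ωB97M-V/def2-TZVP//B3LYP-D3(BJ)/def2-SVP in the gas phase for the trifluoromethyl member. The second pair has a reaction energy of -29.0 kcal/mol in electronic energy between the separate, relaxed molecules of the two sides at ωB97M-V/def2-TZVP//B3LYP-D3(BJ)/def2-SVP in the gas phase for the fluoro member and a reaction energy of -32.8 kcal/mol in electronic energy between the separate, relaxed molecules of the two sides at ωB97M-V/def2-TZVP//B3LYP-D3(BJ)/def2-SVP in the gas phase for the formyl member. Then come a reaction energy of -29.5 kcal/mol in electronic energy between the separate, relaxed molecules of the two sides at ωB97M-V/def2-TZVP//B3LYP-D3(BJ)/def2-SVP in the gas phase for the methyl member and a reaction energy of -29.9 kcal/mol in electronic energy between the separate, relaxed molecules of the two sides at ωB97M-V/def2-TZVP//B3LYP-D3(BJ)/def2-SVP in the gas phase for the chloro member. Does the reaction energy go along with the barrier here?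

Among the six members, in three of the five pairs that differ in both, the lower barrier in electronic energy above the separated molecules at ωB97M-V/def2-TZVP//B3LYP-D3(BJ)/def2-SVP in the gas phase goes with the lower reaction energy between the separate, relaxed molecules of the two sides, in the other two with the higher: the two do not go one way together; in two further pairs the barrier differs though the reaction energy does not.

Bond orders are Wiberg bond orders in the IAO basis and charges are IAO charges, at B3LYP-D3(BJ)/def2-SVP. C8 is the neighbour of the varied position that takes up the new bond to C1, and its charge is the next quantity. Beside C8 with a charge of -0.30 e at the transition state of the bromo member stands C8 with a charge of -0.29 e at the transition state of the trifluoromethyl member. The second pair has C8 with a charge of -0.34 e at the transition state of the fluoro member and C8 with a charge of -0.27 e at the transition state of the formyl member. Completing the six are C8 with a charge of -0.30 e at the transition state of the methyl member and C8 with a charge of -0.30 e at the transition state of the chloro member. Does the charge on C8 go along with the barrier here?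

Among the six members, in three of the six pairs that differ in both, the lower barrier in electronic energy above the separated molecules at ωB97M-V/def2-TZVP//B3LYP-D3(BJ)/def2-SVP in the gas phase goes with the more negative charge on C8 at the transition state, in the other three with the less negative: the two do not go one way together; in one further pair the barrier differs though that charge does not.

Now to the two new bonds themselves. How evenly do they change on the way from the reactants to the product? In rising order of the synchronicity at the transition state: the methyl member, 0.82, and the bromo member, 0.83, and the chloro member, 0.83, and the formyl member, 0.83, and the fluoro member, 0.87, about the same; the trifluoromethyl member, 0.93.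

How far have they come at the saddle point? In the calculation, the two forming bonds have made 41% of their change in bond order on average at the transition state of the bromo member, and the two forming bonds have made 42% of their change in bond order on average at the transition state of the chloro member. Within a single member, at the transition state of the methyl member, C2-O6 is less advanced than C8-C1. Along the path as a whole, the transition state is central in all six members.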